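Start with what stays the same on both sides of the step: every bond remains in place, each atom keeps its partners, and the drawing you begin with is the drawing you end with. Here are the two molecules, `c12c(n[c:6]([NH:5][C:1](=[O:3])[C@@H](C)c3ccc(CC(C)C)cc3)[nH:2]1)cccc2`, case A, and `CN(C)[C@H]1[C@@H]([C@@H](O)[C@H](O[C@@H]1C)O[C@@H]1[C@H](O[C@H](CC1)n1cc[c:11]([NH:10][C:7](/[C:8](=C/C)C)=[O:9])nc1=O)C)O`, case B.

Each shows a turn about the carbon-nitrogen bond of an N-aryl amide. Look at the moving part and you find the same core twice: a carbonyl carbon, C1 or C7, holds its oxygen, O3 or O9, and is bonded to a nitrogen, N5 or N10, which carries a hydrogen, H5 or H10, and a ring carbon, C6 or C11. The origin of both energies and geometries is the neural network potential OrbMol v2. Now look at what differs there. In case A, C1 is also bonded to a saturated carbon bearing a methyl group and a benzene ring, while C6 belongs to a benzimidazole whose ring nitrogen next to C6 carries H2. In case B, C7 is bonded to C8, an alkene carbon bearing a methyl group, while C11 belongs to a pyrimidinone whose ring nitrogen next to C11 carries no hydrogen.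

What happens in case A? In the first minimum C6 of case A stands on the side of O3, and in the second minimum H5 does. C1-N5 of case A moves from 1.37 Å through 1.46 Å at the saddle point to 1.38 Å. N5-C6 of case A turns as well on the way. And where does H2 go? The contact H2···O3 of case A is 2.1 Å in the first minimum, 3.4 Å in the transition state and 4.5 Å in the second minimum.

What about case B? The side of O9 of case B is held by C11 in the first minimum and by H10 in the second minimum. C7-N10 of case B is 1.38 Å in the first minimum, 1.44 Å in the transition structure and 1.39 Å in the second minimum. A turn about C8-C7 of case B comes with the motion. The potential aims to copy ωB97M-V in def2-TZVPD.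

What does each step cost? Gas-phase electronic energy is meant, measured from the first minimum. You read a climb of 16.9 kcal/mol to the saddle point for case A and a barrier of 10.9 kcal/mol for case B. One starting conformer of each molecule was followed. And where do the steps end? The end of case A lies 4.4 kcal/mol above the start. The second minimum of case B sits 4.7 kcal/mol above the first. One transition state was computed per molecule, and more may exist. Which molecule has the higher barrier? Case A has the higher barrier, 6.0 kcal/mol above that of case B. Now let your eye leave the axis: case A carries an isobutyl group on its benzene ring, and case B carries, on the far nitrogen of its pyrimidinone, a pair of oxygen-containing rings, the outer one bearing a dimethylamino group. These molecules differ in more than the groups beside the axis.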